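Notes to self on a boryl move around a five-membered ring. What the forecaster could see: the two structures, the bonds that change, the level, the medium and the question asked. What it could not see: any number from the calculation.

The step as drawn: `C[B:7](C)[C@H:8]1[CH:9]=[CH:3][CH:6]=[C:4]1c1ccoc1>>C[B:7](C)[C@@:4]1(c2ccoc2)[CH:8]=[CH:9][CH:3]=[CH:6]1`.

The step drawn here, read from left to right, is a [1,5]-sigmatropic shift of a boryl group around a cyclopentadiene ring.

Reading the reactant: the ring has five carbons. C8 carries one hydrogen and the boron B7, and B7 carries two methyl groups. C4 is the ring neighbour of C8 and carries the furyl group. The ring double bonds are C9-C3 and C4-C6. In the product B7 sits on C4, which now bears both the boron and the furyl group, while C8 keeps its hydrogen. So B7-C4 forms and B7-C8 breaks. C8-C9 and C6-C3 rise to double bonds, and C4-C6 and C3-C9 drop to single bonds.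

The forecaster pictured the vacant boron orbital bridging C8 and C4 at the transition state. It reasoned that this three-centre arrangement should be low-lying and free of charge separation. A barrier below that of a hydrogen shift on the same ring would then be expected. Next came the two ends of the path. The forecaster reasoned that the furyl group would lose its conjugation with the ring diene once C4 became a quaternary carbon. It expected the product to lie above the reactant, and it concluded that the transition state should be late. For the geometry, the forecaster expected both partial bonds to boron to be stretched beyond a normal boron-carbon single bond. It expected the forming bond to be marginally the shorter of the two because the transition state should lean toward the product.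

Energies now, starting with the convention: energies are given in electronic energy at ωB97M-V/def2-TZVP//B3LYP-D3(BJ)/def2-SVP in the gas phase, unless something else is named, and a barrier is counted from the reactant at its lowest located minimum. The reaction itself comes with a 5.8 kcal/mol reaction energy in electronic energy between the separate, relaxed molecules of the two sides at ωB97M-V/def2-TZVP//B3LYP-D3(BJ)/def2-SVP in the gas phase. The climb comes out as a 7.9 kcal/mol barrier in electronic energy above the reactant at its lowest located minimum at ωB97M-V/def2-TZVP//B3LYP-D3(BJ)/def2-SVP in the gas phase. The blind forecast of 13.0 kcal/mol for the barrier in electronic energy above the reactant at its lowest located minimum at ωB97M-V/def2-TZVP//B3LYP-D3(BJ)/def2-SVP in the gas phase came out 5.1 kcal/mol too high.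

Geometry next. The bond that breaks starts from a B7-C8 distance of 1.61 Å at the reactant end of the path, and the optimised saddle point has a B7-C8 distance of 1.87 Å at the transition state. The forecast of 1.93 Å for B7-C8 came out 0.06 Å too long, which counts as a hit. The bond that forms has a B7-C4 distance of 1.64 Å at the product end of the path, and the saddle point has a B7-C4 distance of 1.77 Å at the transition state. The forecast of 1.90 Å for B7-C4 came out 0.13 Å too long, which counts as a hit.

Then the electrons. Bond orders are Wiberg bond orders in the IAO basis and charges are IAO charges, at B3LYP-D3(BJ)/def2-SVP. The two bonds to boron stand at B7-C4 with a bond order of 0.57 at the transition state and B7-C8 with a bond order of 0.44. Around the ring, the calculation has C8-C9 with a bond order of 1.37 and C6-C3 with a bond order of 1.52. Beside them stand C4-C6 with a bond order of 1.19 and C3-C9 with a bond order of 1.37. Back to the two bonds to boron: B7-C4 has made 69% of its change in bond order, and B7-C8 has made 61% of its change in bond order. The two forming and breaking bonds have made 65% of their change in bond order on average. The blind forecast that the transition state would be late holds: the saddle point is late.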